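`Cl[C:2]#[N+:6][N-:7]c1ccccc1.CS(=O)(=O)[C:1]#[N:9]>>CS(=O)(=O)[c:1]1[n:7](-c2ccccc2)[n:6][c:2](Cl)[n:9]1`

`c1ccc([N-:7][N+:6]#[CH:2])cc1.CS(=O)(=O)[C:1]#[N:9]>>CS(=O)(=O)[c:1]1[n:7](-c2ccccc2)[n:6][cH:2][n:9]1`

The two reactions shown share their class: either one, taken from left to right as drawn, is a 1,3-dipolar cycloaddition of a nitrile imine to a cyano group.

One group separates the two reactions: C2 bears a chlorine atom in the chloro member and a hydrogen atom in the hydrogen member. Two molecules stand on the left-hand side of each reaction. One is a nitrile imine, the chain C2, N6, N7, with a triple bond between C2 and N6, a formal positive charge on N6, a formal negative charge on N7 and a phenyl ring on N7. The other carries a cyano group, C1 triple-bonded to N9, on the sulfur of a methylsulfonyl group. One molecule stands on the right-hand side, and it contains a five-membered ring of C1, N7, N6, C2 and N9. The changes in bonding are the same for both members. The right-hand side has two new bonds that the left-hand side lacks: C2-N9 and N7-C1. The triple bonds C2-N6 and N9-C1 are gone, and each of these atom pairs remains bonded within the ring. The formal charges on N6 and N7 are gone as well. No pair of atoms bonded on the left-hand side is parted on the right-hand side. The varied group sits directly on C2, an atom whose bonds change, on both sides: at the end of the chain on the left-hand side, and on the ring carbon between N6 and N9 on the right-hand side.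

Right-hand side less left-hand side, taken between the separate, relaxed molecules of the two sides: that is either member's reaction energy; reactants and products keep the structures optimised at B3LYP-D3(BJ)/def2-SVP, where their harmonic frequencies are computed as well; lower means further towards the negative; at 1.0 kcal/mol or less apart, two reaction energies are too close to call; only the kind of energy changes; level and medium stay B3LYP-D3(BJ)/def2-SVP and the gas phase; free energy is meant at 298.15 K, with each molecule as an ideal gas at 1 atm; where two molecules become one, the free motion of two is traded for vibration in one, and the entropy so lost puts the reaction energy in free energy above the electronic one.

In electronic energy, -95.4 kcal/mol is computed as the reaction energy of the chloro member, -91.9 kcal/mol as that of the hydrogen member; the difference comes to 3.5 kcal/mol, and the lower value belongs to the chloro member.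

The chloro member has a reaction energy of -75.7 kcal/mol in free energy, the hydrogen member one of -71.8 kcal/mol, so that the chloro member lies 3.9 kcal/mol lower.

The difference, the hydrogen member's reaction energy less the chloro member's, is itself a reaction energy: that of a formal exchange, the hydrogen member's reaction run forwards and the chloro member's run backwards.

Between electronic energy and free energy the shifts in reaction energy are +19.7 kcal/mol for the chloro member, +20.1 kcal/mol for the hydrogen member: the difference goes from +3.5 kcal/mol to +3.9 kcal/mol, a change of 0.4 kcal/mol.

For this class the count runs over 30 pairs, which draw on 34 reactions: by size, reaction energies shift by 19.2 kcal/mol in the median and differences change by 0.4 kcal/mol; eight in ten differences change by no more than 1.1 kcal/mol; ranking is possible in electronic energy for 20 pairs: in free energy the ranking comes out the same in 19, opposite in none, too close to call in 1; this pair was itself counted for the class.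

On a further pair from this class, carry the difference in electronic energy over unchanged; eight times out of ten the difference in free energy lies within 1.1 kcal/mol of that; the lower member stays the lower in 19 of 20 pairs that can be ranked; a difference changes by 0.4 kcal/mol in the median, a reaction energy on its own shifts by 19.2 kcal/mol: at least twice as much; the counts compare one setting with the other and give no verdict on the harmonic treatment.

In this pair the difference changes by 0.4 kcal/mol, within the rule's 1.1 kcal/mol; the ranking is the same both times: the chloro member lies lower in electronic energy and in free energy.

How often such an estimate holds was counted on some computed cases of the class; for further cases it may hold less often.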